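`[CH2:5]1[CH2:6][CH2:8][CH2:9][N:4]([C@H:3]1[C:1](=O)O)[c:2]1[cH:7]cc(cc1)CCc1nc(c[nH]1)CC(CC)(C)C`

A: On both sides of this step every bond stays in place, the stereocentre at C3 keeps its configuration, and the benzene ring, the ethane bridge and the imidazole with its branched alkyl tail come through untouched. The drawing is this: `[CH2:5]1[CH2:6][CH2:8][CH2:9][N:4]([C@H:3]1[C:1](=O)O)[c:2]1[cH:7]cc(cc1)CCc1nc(c[nH]1)CC(CC)(C)C`

B: Which part of it moves?

A: The ring atoms C9-C8-C6-C5-C3-N4, with the bond N4-C9 completing the loop. What happens here is a piperidine ring leaving its chair.

B: What sits on that ring?

A: C3 carries the carboxylic acid through C1, and N4 carries the benzene ring through C2, with C7 as one ring neighbour of C2. The two groups stand on bonded ring atoms, while C5, C6, C8 and C9 carry hydrogens alone. N4 has three carbon neighbours: C2, C3 and C9. Both energies and geometries were computed with OrbMol v2 (a neural network potential).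

B: The drawing leaves the shape open. Where does C1 stand on C3 at the outset?

A: In the chair, C1 on C3 is axial. The path starts from this chair, which need not be the lower one.

B: And what shape does the ring take on by the end of the step?

A: The two minima are a chair and a twist-boat. The total pucker of the ring moves from 0.53 Å through 0.59 Å in the transition structure to 0.72 Å.

B: What does N4 do along the way, and how does the benzene ring sit about C2-N4?

A: At the saddle point the total of the bond angles around N4 comes to 359°; it is about 350° in the chair and about 360° in the twist-boat. The tilt about C2-N4, counted from flat, measures about 0° at the saddle. The potential was built to copy ωB97M-V/def2-TZVPD.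

B: What does the climb cost?

A: Gas-phase electronic energy is meant, measured from the first minimum, if nothing else is said. The step takes a 6.1 kcal/mol barrier in electronic energy and a free energy barrier of 6.2 kcal/mol at 298 K (low modes after Grimme). The barrier is that of a single initial conformer.

B: And from the summit down to the twist-boat?

A: The twist-boat sits behind a return barrier of 3.5 kcal/mol in electronic energy. Counted from the start, the final form is 2.6 kcal/mol higher in electronic energy. In free energy at 298 K, end minus start is 1.9 kcal/mol. This is the first leg of a ring inversion; the way on to the other chair was not computed.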